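`O=[C:1]=[CH:7]/[CH:8]=[CH:5]\[CH:2]=[CH:6]/Cl`

This case begins at the reactant end of the path, with an open chain of six carbon atoms that carries oxygen on C1 at one terminus and chlorine on C6 at the other. The reaction as drawn is `O=[C:1]=[CH:7]/[CH:8]=[CH:5]\[CH:2]=[CH:6]/Cl>>O=[C:1]1[CH:7]=[CH:8][CH:5]=[CH:2][C@H:6]1Cl`. The step drawn here, read from left to right, is a six-electron ring closure of a dienylketene to a cyclohexa-2,4-dienone.

The two structures can be read side by side. Along the open chain the drawing alternates: a double bond at C1-C7, a single bond at C7-C8, a double bond at C8-C5, a single bond at C5-C2 and a double bond at C2-C6. The product as drawn holds a ring of six carbon atoms. In it the same stretch has the opposite pattern, and the two termini of the chain are joined. C1-C6 forms, and it is the one new bond of the step. Each of C1-C7, C8-C5 and C2-C6 drops to a single bond, and each of C7-C8 and C5-C2 rises to a double bond. The oxygen stays doubly bonded to C1 on both sides of the arrow, and C6 keeps its chlorine and its hydrogen. The two structures hold the same atoms, and only the bonding between the carbon atoms differs.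

Several things stay open. How high is the barrier between the two ends of the path? Where in the stretch of bond change does the transition state lie? At what point of that stretch does the new bond reach the midpoint of its change? Does the path run through one stage or through several?

To follow the path, the terms have to be fixed. Throughout, the level is B3LYP-D3(BJ)/def2-SVP in the gas phase and the energies are given in electronic energy, unless something else is named; a barrier is counted from the minimum at the reactant end of the path. For the bonds, the charges are IAO charges and the bond orders are of Wiberg's kind, in the IAO basis.

The pair to look at on the climb is C1 and C6, the two termini of the chain: 26% into the stretch of the path in which the bonds change, the electronic energy at B3LYP-D3(BJ)/def2-SVP in the gas phase stands at 13.8 kcal/mol above the minimum at the reactant end of the path; C1-C6 is 2.34 Å long (bond order 0.18).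

The next place to look at is the summit of the profile. The transition state lies at 40% of the stretch of the path in which the bonds change. The calculation finds a barrier in electronic energy above the minimum at the reactant end of the path at B3LYP-D3(BJ)/def2-SVP in the gas phase that comes to 15.6 kcal/mol. Right beside it stands a barrier in electronic energy above the minimum at the reactant end of the path at ωB97M-V/def2-TZVP//B3LYP-D3(BJ)/def2-SVP in the gas phase that comes to 19.3 kcal/mol. As for the character of this saddle point, judged by how far the bond changes have come, the transition state is early. The new bond has its own measure of progress: C1-C6 reaches half of its change at 52% of the stretch of the path in which the bonds change. For the profile as a whole, the path runs in one stage.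

Past the transition state, C1 and C6 are again the atoms to look at: 77% into the stretch of the path in which the bonds change, the electronic energy at B3LYP-D3(BJ)/def2-SVP in the gas phase stands at 1.2 kcal/mol below the minimum at the reactant end of the path; C1-C6 is 1.84 Å long (bond order 0.76). The point at 77% of that stretch is not the path's end: its energy stands 22.0 kcal/mol above the minimum at the product end of the path. The calculation gives a reaction energy of -23.2 kcal/mol in electronic energy between the minima at the two ends of the path at B3LYP-D3(BJ)/def2-SVP in the gas phase.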